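Bonds to keep straight in `C[Si](C)(C)O[C:2]1=[CH:4][CH:9]=[CH:3][C@@H:5]1[SiH3:6]>>C[Si](C)(C)O[C:2]1=[CH:5][C@@H:3]([SiH3:6])[CH:9]=[CH:4]1`: Si6-C3 has to form and Si6-C5 has to break. The moving group is the plain silyl group, Si6 with its three hydrogens; the trimethylsilyl ether oxygen stays on C2 throughout. The five-membered ring runs C2, C4, C9, C3, C5 on both sides. C3 and C5 are neighbours in it, so silicon passes from one ring carbon to the adjacent one.

The double bonds have to move too. On the left they are C4-C2 and C3-C9; on the right they are C5-C2 and C9-C4. So C5-C2 rises to a double bond and C9-C4 rises to a double bond, while C3-C9 drops to a single bond and C4-C2 drops to a single bond. C5 starts as the one saturated ring carbon, holding silicon and hydrogen. In the product C3 has that place, and C5 keeps its hydrogen. Note for later: C2 has a ring double bond on both sides, and only its partner changes, from C4 to C5.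

The step drawn here, read from left to right, is a [1,5]-sigmatropic shift of a silyl group around a cyclopentadiene ring.

The saddle point and the minima on both sides were optimised at B3LYP-D3(BJ)/def2-SVP in the gas phase. Every other level here is a single point on those geometries. Open questions: how high is the barrier at the geometry's own level, and how high at each of the others? What separates the two sides in energy? Which way does each single point shift the barrier, and by how much?

What follows is electronic energy at B3LYP-D3(BJ)/def2-SVP in the gas phase wherever nothing else is named, with each barrier counted from the reactant at its lowest located minimum. For this silyl shift the calculation finds a 16.2 kcal/mol barrier in electronic energy above the reactant at its lowest located minimum at B3LYP-D3(BJ)/def2-SVP in the gas phase. The first single point gives a 13.6 kcal/mol barrier in electronic energy above the reactant at its lowest located minimum at PBE0-D3(BJ)/def2-SVP//B3LYP-D3(BJ)/def2-SVP in the gas phase. Next in the series stands a 12.6 kcal/mol barrier in electronic energy above the reactant at its lowest located minimum at PBE0-D3(BJ)/def2-TZVP//B3LYP-D3(BJ)/def2-SVP in the gas phase. Then comes a 13.7 kcal/mol barrier in electronic energy above the reactant at its lowest located minimum at M06-2X/def2-TZVP//B3LYP-D3(BJ)/def2-SVP in the gas phase. The series closes with a 15.2 kcal/mol barrier in electronic energy above the reactant at its lowest located minimum at ωB97X-D/def2-TZVP//B3LYP-D3(BJ)/def2-SVP in the gas phase.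

Now the two sides of the step, which are isomers with the same ring. The step as drawn carries a 0.4 kcal/mol reaction energy in electronic energy between the separate, relaxed molecules of the two sides at B3LYP-D3(BJ)/def2-SVP in the gas phase. The first two single points carry a 0.3 kcal/mol reaction energy in electronic energy between the separate, relaxed molecules of the two sides at PBE0-D3(BJ)/def2-SVP//B3LYP-D3(BJ)/def2-SVP in the gas phase and a -0.2 kcal/mol reaction energy in electronic energy between the separate, relaxed molecules of the two sides at PBE0-D3(BJ)/def2-TZVP//B3LYP-D3(BJ)/def2-SVP in the gas phase. The remaining two carry a 0.1 kcal/mol reaction energy in electronic energy between the separate, relaxed molecules of the two sides at M06-2X/def2-TZVP//B3LYP-D3(BJ)/def2-SVP in the gas phase and a 0.0 kcal/mol reaction energy in electronic energy between the separate, relaxed molecules of the two sides at ωB97X-D/def2-TZVP//B3LYP-D3(BJ)/def2-SVP in the gas phase.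

Back to the barrier: each single point against the geometry's own level, in the same sequence. To start, in electronic energy in the gas phase, the change from B3LYP-D3(BJ)/def2-SVP to PBE0-D3(BJ)/def2-SVP//B3LYP-D3(BJ)/def2-SVP lowers the barrier, counted from the reactant at its lowest located minimum, by 2.6 kcal/mol. Next, in electronic energy in the gas phase, the change from B3LYP-D3(BJ)/def2-SVP to PBE0-D3(BJ)/def2-TZVP//B3LYP-D3(BJ)/def2-SVP lowers the barrier, counted from the reactant at its lowest located minimum, by 3.7 kcal/mol. For the third single point, in electronic energy in the gas phase, the change from B3LYP-D3(BJ)/def2-SVP to M06-2X/def2-TZVP//B3LYP-D3(BJ)/def2-SVP lowers the barrier, counted from the reactant at its lowest located minimum, by 2.6 kcal/mol. Finally, in electronic energy in the gas phase, the change from B3LYP-D3(BJ)/def2-SVP to ωB97X-D/def2-TZVP//B3LYP-D3(BJ)/def2-SVP lowers the barrier, counted from the reactant at its lowest located minimum, by 1.1 kcal/mol.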